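You asked what this ring does and what it costs, and the answer starts at the drawing: `c1ccc(CO[C:4](=[O:6])[N:9]2[CH2:2][CH2:5][CH2:8][CH2:3][C@H:7]2[CH2:1]Nc2nccc(-n3cnc4ccccc43)n2)cc1`

Begin at the benzimidazole at the far end. One of its ring nitrogens is bonded to a pyrimidine, and that pyrimidine carries an amino group whose nitrogen is bonded to the methylene carbon C1. C1 is bonded to C7, a stereocentre of the piperidine ring, and here the walk reaches the moving part. From C7 the ring continues to N9, then to C2, C5, C8 and C3, and C3 is bonded back to C7. N9 also carries the carbonyl carbon C4, with O6 double-bonded to it, and C4 leads on through a second oxygen and a methylene group to a phenyl ring. The moving part is the ring path C2-C5-C8-C3-C7-N9. What happens here is a piperidine ring leaving its chair. Keep your eye on the atoms of that path from here on. OrbMol v2, a neural network potential, gave the structures and energies.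

Before any calculation, the forecaster looked at the drawing and reasoned that the carbamate on N9 keeps that nitrogen nearly flat and conjugated with C4 and O6. The forecaster judged that this flatness pushes C1 axial, because an equatorial C1 would clash with the carbamate in the ring's mean plane, leaving the starting chair already favoured, at some cost from contacts with the axial hydrogens on C2 and C8. Starting from the usual cost of leaving a plain chair, it took something off, because the partly eclipsed torsion around N9 already sets the ring part of the way towards the half-chair. It also reasoned that a twist-boat can swing C1 into an isoclinal position, easing its contacts across the ring while keeping it clear of the carbamate plane. Against this it weighed a possible loss of a contact between the side chain's nitrogen-hydrogen and O6, or of stacking among the aromatic parts, and assumed that the flexible chain adjusts and gives back only a little. Its conclusion was a barrier a little below that of a plain ring, with the end sitting clearly above the start.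

The calculation then gave the following. The two minima are a chair and a twist-boat. The chair is the one in which C1 on C7 is axial. Gas-phase electronic energy is meant, and barriers count from the first minimum. The ring makes a climb of 8.1 kcal/mol to the saddle point. Only one starting conformer was followed. The end lies 4.4 kcal/mol above the start, and the ring needs 3.7 kcal/mol for the reverse step.

Three geometric readings follow the path. The total pucker of the ring moves from 0.54 Å through 0.52 Å at the top to 0.70 Å. The angle sum at N9 moves from about 355° through 360° at the top to about 360°. The tilt about C4-N9, counted from flat, is about 5° at the top. The step stops short of the other chair, which was not computed.

Set beside the forecast, the verdicts are these. For the barrier the guess was 9.8 kcal/mol, 1.7 kcal/mol too high. The forecast of 4.0 kcal/mol for end minus start was 0.4 kcal/mol too low. The potential was trained on ωB97M-V/def2-TZVPD.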